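Student: How close can somebody come to the barrier and the saddle-point geometry of this fragmentation from the drawn structures alone?

Let us begin with what the forecaster had in hand. It saw the reactant `[H]/[N:9]=[C:3](\[NH2:5])[CH2:4][C:8](=C)CC`, the two products `[NH:9]=[C:3]=[CH2:4]` and `C=[C:8](CC)[NH2:5]`, and the list of bonds that change. It saw no energy, no length and no bond order. Reading the drawings ourselves: in the reactant the amino nitrogen N5 is bonded to C3, C3 is bonded to the methylene carbon C4, and C4 is bonded to C8. In the products N5 is bonded to C8. So C8-N5 forms, C4-C8 breaks and C3-N5 breaks. The reacting atoms C3, C4, C8 and N5 form a ring of four atoms at the transition state.

Now the reasoning. The forecaster reasoned that an exchange of sigma bonds around four centres is electronically unfavourable and should cost a great deal of energy. It thought that the lone pair on N5 could reach for C8 while N5 remained attached to C3, and that this would ease the climb somewhat. It also thought that the pi system at C8 could take up the nitrogen and that N9 could steady the developing cumulene. The forecaster concluded that the breaking of two strong bonds in a tight ring should nevertheless decide the height of the barrier.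

For the geometry, the forecaster argued that the products should lie above the reactant and that the breaking bonds should therefore be substantially stretched. It pictured N5 as a bridge between C3 and C8, so it expected the stretch of C3-N5 to stay limited. It expected the stretch of C4-C8 to go much further. From these two guesses the forecaster inferred that the transition state would be late.

The saddle point and the energies are the RGD1 data set's: electronic energies at B3LYP-D3/TZVP in the gas phase, each side as the set optimised it, each molecule on its own. The set assigned the saddle point to this reaction with a trained classifier and reports no path followed from it at a DFT level. Bond orders (Wiberg, IAO basis) and IAO charges are ours, at B3LYP-D3(BJ)/def2-SVP on the set's geometries.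

Take the ring bonds one at a time, beginning with the new one. The optimised saddle point has a C8-N5 distance of 1.60 Å at the transition state, with a bond order of 0.76 for C8-N5. The carbon-carbon bond of the ring comes next, and here the geometry shows a C4-C8 distance of 1.90 Å. On that length, the forecast of 2.15 Å for C4-C8 came out 0.25 Å too long. The bond between the amino nitrogen and its old carbon has a C3-N5 distance of 1.54 Å. The forecast of 1.65 Å for C3-N5 came out 0.11 Å too long, which counts as a hit. The bond orders of the two breaking bonds can be set side by side: the bond order of C3-N5 at the transition state, 0.83, is larger than that of C4-C8, 0.58.

How far has each bond come in bond order? For the forming bond, C8-N5 stands at 66% of its change in bond order at the transition state. For the two breaking bonds, C4-C8 stands at 43% of its change in bond order, and C3-N5 stands at 29% of its change in bond order. Over the whole set, the three forming and breaking bonds have made 46% of their change in bond order on average. That brings us to the look of the saddle point: the blind forecast that the transition state would be late does not hold: this is a central transition state.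

The energies remain. Between the two sides the calculation finds a reaction energy that comes to 35.1 kcal/mol. For the back reaction there is a reverse barrier above the separate products that comes to 58.0 kcal/mol. In the forward direction the data set has a barrier above the reactant that comes to 93.2 kcal/mol. As for the height you asked about, the blind forecast of 85.0 kcal/mol for the barrier came out 8.2 kcal/mol too low.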